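Which groups sit on the reacting atoms of `C[C:6](=[CH2:5])[C:3](F)=[CH2:9].Brc1ccc(C[CH:4]=[O:8])cc1>>C[C:6]1=[C:3](F)[CH2:9][C@H:4](Cc2ccc(Br)cc2)[O:8][CH2:5]1`? Fluorine stands on C3 and a methyl group on C6, while C5 and C9 are the methylene ends of the diene. The aldehyde carbon C4 carries the oxygen O8, one hydrogen and a benzyl arm with bromine on its ring.

What must change? Two bonds form, C9-C4 and C5-O8, and a ring of six atoms closes. C3-C6 rises to a double bond, C9-C3 and C6-C5 drop to single bonds, and C4-O8 drops to a single bond.

The step drawn here, read from left to right, is a hetero-Diels-Alder reaction of a diene with a heterodienophile.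

How hard should this be, and what should it release? The forecaster reasoned that an aliphatic aldehyde with no catalyst would be a weak partner for the diene. It reasoned that the barrier should stand above that of a carbon-carbon reaction with an activated alkene. The forecaster reasoned that the tetrasubstituted alkene in the ring would stabilise the product. It thought that trading a carbonyl pi bond for a carbon-oxygen single bond would make the step less exothermic than its all-carbon counterpart.

How high is the barrier, then? Energies are given in electronic energy at ωB97M-V/def2-TZVP//B3LYP-D3(BJ)/def2-SVP in the gas phase and a barrier is counted from the separated molecules, unless something else is named. The calculation finds a 22.0 kcal/mol barrier at ωB97M-V/def2-TZVP//B3LYP-D3(BJ)/def2-SVP in the gas phase, in electronic energy, above the separated molecules. On the height of this climb, the blind forecast of 27.0 kcal/mol for the barrier in electronic energy above the separated molecules at ωB97M-V/def2-TZVP//B3LYP-D3(BJ)/def2-SVP in the gas phase was 5.0 kcal/mol too high.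

What becomes of that barrier when the kind of energy changes? The ladder starts with a 24.1 kcal/mol barrier at ωB97M-V/def2-TZVP//B3LYP-D3(BJ)/def2-SVP in the gas phase, in electronic energy with zero-point energy, above the separated molecules. Its next rung is a 23.3 kcal/mol barrier at ωB97M-V/def2-TZVP//B3LYP-D3(BJ)/def2-SVP in the gas phase, in enthalpy, above the separated molecules. Then comes a 38.4 kcal/mol barrier at ωB97M-V/def2-TZVP//B3LYP-D3(BJ)/def2-SVP in the gas phase, in free energy (harmonic, 1 atm), above the separated molecules. A different treatment of the low modes gives a 38.9 kcal/mol barrier at ωB97M-V/def2-TZVP//B3LYP-D3(BJ)/def2-SVP in the gas phase, in free energy (low modes after Grimme, 1 atm), above the separated molecules.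

The standard state of a free energy is the fixed pressure or concentration at which each molecule is taken to be present, and for dissolved molecules it is a concentration. The harmonic treatment on that footing gives a 36.5 kcal/mol barrier at ωB97M-V/def2-TZVP//B3LYP-D3(BJ)/def2-SVP in the gas phase, in free energy (harmonic, 1 M), above the separated molecules. The low-mode treatment on the same footing gives a 37.0 kcal/mol barrier at ωB97M-V/def2-TZVP//B3LYP-D3(BJ)/def2-SVP in the gas phase, in free energy (low modes after Grimme, 1 M), above the separated molecules.

And when the method changes while the geometries stay? Level after level on the same structures (the saddle point and the minima on both sides, from B3LYP-D3(BJ)/def2-SVP), the barrier in electronic energy above the separated molecules in the gas phase reads 14.8 kcal/mol at B3LYP-D3(BJ)/def2-SVP, 20.1 kcal/mol at B3LYP-D3(BJ)/def2-TZVP, 13.1 kcal/mol at PBE0-D3(BJ)/def2-SVP, 17.4 kcal/mol at PBE0-D3(BJ)/def2-TZVP and 22.0 kcal/mol at ωB97M-V/def2-TZVP. Step by step, from B3LYP-D3(BJ)/def2-SVP to B3LYP-D3(BJ)/def2-TZVP//B3LYP-D3(BJ)/def2-SVP the barrier, counted from the separated molecules, rises by 5.3 kcal/mol; both barriers are in electronic energy in the gas phase. Turning to the other functional, from B3LYP-D3(BJ)/def2-SVP to PBE0-D3(BJ)/def2-SVP//B3LYP-D3(BJ)/def2-SVP the barrier, counted from the separated molecules, falls by 1.7 kcal/mol; both barriers are in electronic energy in the gas phase. With the bigger basis set, from B3LYP-D3(BJ)/def2-SVP to PBE0-D3(BJ)/def2-TZVP//B3LYP-D3(BJ)/def2-SVP the barrier, counted from the separated molecules, rises by 2.6 kcal/mol; both barriers are in electronic energy in the gas phase.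

What does a continuum medium do to the barrier? Going from the gas phase to a conductor-like polarizable continuum model of acetonitrile at B3LYP-D3(BJ)/def2-SVP, in electronic energy, raises the barrier, counted from the separated molecules, by 2.7 kcal/mol. Its companion model agrees in direction: going from the gas phase to the SMD (solvation model based on density) continuum model of acetonitrile at B3LYP-D3(BJ)/def2-SVP, in electronic energy, raises the barrier, counted from the separated molecules, by 2.4 kcal/mol. For the second solvent, going from the gas phase to a conductor-like polarizable continuum model of toluene at B3LYP-D3(BJ)/def2-SVP, in electronic energy, raises the barrier, counted from the separated molecules, by 1.4 kcal/mol. The remaining model completes the set: going from the gas phase to the SMD (solvation model based on density) continuum model of toluene at B3LYP-D3(BJ)/def2-SVP, in electronic energy, raises the barrier, counted from the separated molecules, by 1.5 kcal/mol.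

Where does the step lead? The path has a -19.5 kcal/mol reaction energy at B3LYP-D3(BJ)/def2-SVP in the gas phase, in electronic energy, between the minima at the two ends of the path. The step has a -20.6 kcal/mol reaction energy at ωB97M-V/def2-TZVP//B3LYP-D3(BJ)/def2-SVP in the gas phase, in electronic energy, between the minima at the two ends of the path. It also has a -29.7 kcal/mol reaction energy at ωB97M-V/def2-TZVP//B3LYP-D3(BJ)/def2-SVP in the gas phase, in electronic energy, between the separate, relaxed molecules of the two sides. For the energy of the whole step, the blind forecast of -20.0 kcal/mol for the reaction energy in electronic energy between the separate, relaxed molecules of the two sides at ωB97M-V/def2-TZVP//B3LYP-D3(BJ)/def2-SVP in the gas phase was 9.7 kcal/mol too high.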